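The forecaster could see the structures, the bonds that change, the level and the medium, and it could see no number of the calculation. The reaction as drawn is `CC[S:1]CC1CC1.FC(F)(F)[C:2](=[O:4])[O:3][OH:7]>>CC[S@@:1](CC1CC1)=[O:7].FC(F)(F)[C:2]([OH:4])=[O:3]`. As drawn, from left to right, this step is an oxidation of a sulfide or thiophene at sulfur by a peracid. The barrier is computed for the neutral sulfide and the neutral peracid in the gas phase, so it gives no rate, and this step alone does not show how a sulfide compares with its sulfoxide. Partner A is `CC[S:1]CC1CC1`, which bears S1, and partner B is `[O:4]=[C:2]([O:3][OH:7])C(F)(F)F`, which bears C2, O3, O4, O7 and H7.

The drawing gives S1 two carbon neighbours, an ethyl group and a cyclopropylmethyl group, whose three-membered ring stands one carbon away from sulfur. In partner B a chain runs from C2 through O3 and O7 to H7. C2 also bears O4 by a double bond and carries the trifluoromethyl group. Four drawn bonds are at stake: S1-O7 and H7-O4 form, while O7-H7 and O7-O3 break. On the product side O3-C2 rises to a double bond and C2-O4 drops to a single bond, so the acid emerges with the former H7 on O4.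

From these structures the forecaster reasoned that the alkyl groups on S1 would raise the sulfur lone pair and make it a good nucleophile. The forecaster argued that the trifluoromethyl group would draw electron density away from C2 and O3, and that O7 would become markedly electrophilic. It also expected the departing fragment to be a very good leaving group. Both effects should lower the barrier, and they should make the reaction more exothermic. A more exothermic reaction should in turn shift the transition state toward the reactant side. The forecaster inferred a barrier above the complex of the two partners from these effects. At the transition state O7-O3 should be stretched and unbroken. H7 should stay on O7 with a lengthened bond, because its move to O4 would trail the transfer of O7 to S1 and finish past the barrier. The forecaster concluded that the transition state would be early.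

How high is the step, and where do the atoms stand at its top? Unless the sentence names something else, read every energy as electronic energy at ωB97M-V/def2-TZVP on geometries from B3LYP-D3(BJ)/def2-SVP in the gas phase and every barrier as measured from the complex of the two partners. On the orbitals of the two partners, the gap from the HOMO of partner A to the LUMO of partner B at B3LYP-D3(BJ)/def2-SVP, 4.2 eV, is smaller than the gap from the HOMO of partner B to the LUMO of partner A at B3LYP-D3(BJ)/def2-SVP, 9.9 eV. The step itself has a barrier that comes to 15.5 kcal/mol above the complex of the two partners, in electronic energy at ωB97M-V/def2-TZVP//B3LYP-D3(BJ)/def2-SVP in the gas phase. The blind forecast of 9.0 kcal/mol for the barrier in electronic energy above the complex of the two partners at ωB97M-V/def2-TZVP//B3LYP-D3(BJ)/def2-SVP in the gas phase came out 6.5 kcal/mol too low. The same step carries a -57.1 kcal/mol reaction energy between the minima at the two ends of the path, in electronic energy at ωB97M-V/def2-TZVP//B3LYP-D3(BJ)/def2-SVP in the gas phase.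

The geometry comes next, beginning with the link between the two peroxide oxygens. The optimised path has O7-O3 at 1.43 Å at the reactant end of the path and then O7-O3 at 1.70 Å at the transition state. The forecast of 1.85 Å for O7-O3 came out 0.15 Å too long, which counts as a hit. The hydrogen on the outer oxygen gives O7-H7 at 1.00 Å at the reactant end of the path and then O7-H7 at 0.99 Å at the transition state. The forecast of 1.02 Å for O7-H7 came out 0.03 Å too long, which counts as a hit. Of the two bonds being made, the optimised structure has S1-O7 at 2.34 Å and H7-O4 at 1.87 Å. The finished bonds stand at S1-O7 at 1.54 Å at the product end of the path and H7-O4 at 1.04 Å.

The electrons come last. Charges are IAO charges and bond orders are Wiberg bond orders in the IAO basis, at B3LYP-D3(BJ)/def2-SVP. Between the two molecules, partner A has given up 0.32 e of charge at the transition state, and partner B has taken up 0.32 e of charge at the transition state. For the bonds being made, the calculation finds a bond order of 0.33 for S1-O7 at the transition state and a bond order of 0.08 for H7-O4. The bonds being broken retain a bond order of 0.63 for O7-O3 and a bond order of 0.77 for O7-H7. Within the departing fragment the two carbon-oxygen bonds show a bond order of 1.27 for O3-C2 and a bond order of 1.69 for C2-O4.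

How far have the four drawn bonds come from their starting values? S1-O7 has made 25% of its change in bond order, and O7-O3 has made 35% of its change in bond order. H7-O4 has made 12% of its change in bond order, while O7-H7 has made -10% of its change in bond order. The path has a single stage. As for the sequence, along the path O7-H7 lags behind O7-O3, and along the path H7-O4 and O7-H7 change together. The four forming and breaking bonds have made 16% of their change in bond order on average at the transition state. The blind forecast that the transition state would be early holds: the transition state is early.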